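Question: for the hydrogen shift `C[N:6]1[C@H](C#N)[C@@H:2]1C>>C[NH+:6]1[C@H](C#N)[C-:2]1C`, how high is the barrier, and how far does that number differ between the levels of theory applied to it?

Two bonds change. C2-H2 breaks, and N6-H2 forms. In the reactant `C[N:6]1[C@H](C#N)[C@@H:2]1C`, C2 and N6 are neighbours in a three-membered ring whose third atom is the carbon that carries the cyano group. C2 bears a methyl group and H2; N6 bears a methyl group of its own. H2 therefore passes between two directly bonded ring atoms. The product `C[NH+:6]1[C@H](C#N)[C-:2]1C` keeps the ring, the cyano group and both methyl groups. What is new in the drawing is a pair of formal charges: a negative one on C2, which has given up H2, and a positive one on N6, which now has four bonds.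

The saddle point and the minima on both sides of it were optimised at B3LYP-D3(BJ)/def2-SVP in the gas phase. The other levels are single points on those structures. A convention is needed for everything that comes next: unless something else is named, an energy here is an electronic energy at B3LYP-D3(BJ)/def2-SVP in the gas phase, and a barrier is counted from the minimum at the reactant end of the path.

Three questions are open. What does the dispersion term do to the barrier? What does the change to the other functional and basis set do to it? How high is the barrier at each level?

On the dispersion term, at B3LYP-D3(BJ)/def2-SVP, in electronic energy, the D3(BJ) dispersion term moves the barrier, counted from the minimum at the reactant end of the path, by 0.6 kcal/mol, which counts as about the same. For the second question the calculation finds that going from B3LYP-D3(BJ)/def2-SVP to ωB97M-V/def2-TZVP//B3LYP-D3(BJ)/def2-SVP, in electronic energy in the gas phase, lowers the barrier, counted from the minimum at the reactant end of the path, by 1.7 kcal/mol.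

Now the barriers themselves, beginning with the level of the geometry. The transfer of H2 has a 79.6 kcal/mol barrier in electronic energy above the minimum at the reactant end of the path at B3LYP-D3(BJ)/def2-SVP in the gas phase. With the dispersion term left out, the same structures give an 80.2 kcal/mol barrier in electronic energy above the minimum at the reactant end of the path at B3LYP/def2-SVP//B3LYP-D3(BJ)/def2-SVP in the gas phase. The third level assigns the step a 77.9 kcal/mol barrier in electronic energy above the minimum at the reactant end of the path at ωB97M-V/def2-TZVP//B3LYP-D3(BJ)/def2-SVP in the gas phase.

The energy of the charge-separated product relative to the reactant belongs in the answer as well. The step comes with a reaction energy of 52.0 kcal/mol in electronic energy between the minima at the two ends of the path at B3LYP-D3(BJ)/def2-SVP in the gas phase. The single points leaving out the dispersion term yield a reaction energy of 52.8 kcal/mol in electronic energy between the minima at the two ends of the path at B3LYP/def2-SVP//B3LYP-D3(BJ)/def2-SVP in the gas phase. The last entry is a reaction energy of 50.9 kcal/mol in electronic energy between the minima at the two ends of the path at ωB97M-V/def2-TZVP//B3LYP-D3(BJ)/def2-SVP in the gas phase.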